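In `COC(=O)[C:8]1=[C:9](c2cccc(OC)c2)[O:3][C:10](=[O:2])[C:5]1=[O:1]>>COC(=O)[C:8]([C:9](c1cccc(OC)c1)=[O:3])=[C:5]=[O:1].[C-:10]#[O+:2]` two bonds have to break, O3-C10 and C10-C5, and every other change is one of bond order between atoms already joined. As drawn, from left to right, this step is a loss of carbon monoxide from a furan-2,3-dione to an alpha-oxoketene. The reactant is a five-membered ring of C8, C9, O3, C10 and C5, with O3 as its one ring oxygen and four ring carbons. C8 and C9 are joined by the ring's carbon-carbon double bond. C8 carries a methyl ester group outside the ring, and C9 carries a phenyl ring with a methoxy group in the meta position. O3 links C9 to C10. C10 bears the exocyclic oxygen O2 and is the carbonyl carbon of a cyclic ester. C5 bears O1 as a ketone carbonyl and is bonded to C8 and C10, so the two carbonyl carbons stand next to each other in the ring. C10 stands between O3 and C5, and both of its ring bonds are the ones that break, so C10 departs with O2 alone. That fragment is carbon monoxide, with C10-O2 drawn as a triple bond where the reactant has a double bond. The remaining organic product is open-chain. O3-C9 rises to a double bond, which makes C9 a ketone carbon bearing the methoxyphenyl group. C8-C9 drops to a single bond, and C5-C8 rises to a double bond. C5 is the central carbon of a ketene, doubly bonded to C8 and to O1, and C8 bears the ester group, the ketone carbon C9 and the ketene carbon C5. Electronic energies in the gas phase, barriers from the reactant at its lowest located minimum; both levels on geometries from B3LYP-D3(BJ)/def2-SVP. At B3LYP-D3(BJ)/def2-SVP this step's barrier is 32.6 kcal/mol, at ωB97M-V/def2-TZVP 29.4 kcal/mol: a move by -3.2 kcal/mol. Its class, 219 steps computed alike, has a median of -0.5 kcal/mol for that change, with eight of ten from -2.4 kcal/mol to +0.3 kcal/mol: this step lies under the lower end of that span. Between B3LYP-D3(BJ)/def2-SVP and ωB97M-V/def2-TZVP the class's median move is small, -0.5 kcal/mol: on a next step of this class computed alike it is the allowance that counts: 1.9 kcal/mol around the barrier at B3LYP-D3(BJ)/def2-SVP with the median added, as in eight of ten or more of these steps. Held against this step: the sum, 32.1 kcal/mol, lies 2.7 kcal/mol from the barrier at ωB97M-V/def2-TZVP, 29.4 kcal/mol: outside the allowance.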